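On the nitrone `C1CC1[N+:4](=[CH2:2])[O-:3]`, a cyclopropyl group sits on N4, C2 is a methylene end, O3 carries a negative formal charge and N4 a positive one. On the alkyne `C[C:6]#[CH:8]`, a methyl group sits on C6, and C8 carries one hydrogen. The product is `C[C:6]1=[CH:8][CH2:2][N:4](C2CC2)[O:3]1`.

As drawn, from left to right, this step is a 1,3-dipolar cycloaddition of a nitrone to an alkyne.

Which atoms join? The new bond C2-C8 links the methylene end to the hydrogen-bearing alkyne carbon, and the new bond O3-C6 links the oxygen to the methyl-bearing one.

What becomes of the multiple bonds? C2-N4 drops to a single bond. The triple bond C8-C6 becomes a double bond. The product shows no formal charge on N4 or O3.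

What do the reacting atoms form at the saddle point? They form a ring of five atoms: C2, C8, C6, O3 and N4.

The level is B3LYP-D3(BJ)/def2-SVP throughout, and the kind of energy is electronic; a barrier is counted from the separated molecules; nothing was optimised in a solvent model: the gas-phase geometries are kept, and the energy in such a model is computed on them as they are.

The barrier of this step is 9.3 kcal/mol in the gas phase, 12.5 kcal/mol in a conductor-like polarizable continuum model of acetonitrile; that makes a shift of +3.2 kcal/mol.

Across the 473 steps counted in this class, a median shift of +3.8 kcal/mol is found, and a span of +2.3 kcal/mol to +5.1 kcal/mol for eight of ten; this step belongs to those counted and lies within that span.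

Should a further step of the class come up, add 3.8 kcal/mol to its barrier in the gas phase to estimate the one in the conductor-like model of acetonitrile, plus or minus 1.5 kcal/mol (so far does the span reach from its median); the margin takes up the spread of the shift: how near a continuum model comes to a real solvent is another matter.

On the present step 9.3 kcal/mol plus 3.8 kcal/mol comes out at 13.1 kcal/mol; the barrier computed in the conductor-like model of acetonitrile is 12.5 kcal/mol; the two lie 0.6 kcal/mol apart, inside the margin; with nothing added the gap would be 3.2 kcal/mol.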